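`CC1([C:7](=[NH2+])[NH:2][O-:5])CC1`

The atoms that matter here make a ring of three: C7, N2 and O5. In the starting material, `CC1([C:7](=[NH2+])[NH:2][O-:5])CC1`, two sides of that triangle are already in place. C7 is bonded to N2, and N2 is bonded to O5. C7 is drawn with a double bond to a positively charged nitrogen that bears two hydrogens, and O5 carries the formal negative charge. The third substituent on C7 is the quaternary carbon of a cyclopropane, which also holds a methyl group. In the product, `CC1([C:7]2(N)[O:5][NH:2]2)CC1`, the triangle is closed and both formal charges are gone. C7 has four single bonds, and the outer nitrogen is drawn as a plain amino group. The cyclopropane and its methyl group are drawn the same on both sides of the arrow.

So as drawn only one bond is made: C7-O5 forms. Nothing is drawn as breaking. That leaves a short list of questions for the calculation. How high is the climb to close the triangle? Where on the way does the top of the climb lie, set against the change in the new bond? How long is the contact between carbon and oxygen when the change starts, and how long when it ends? Is there any stop on the way?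

Some conventions are needed to read the answers. For bonding, the bond orders are of Wiberg's kind, in the IAO basis. For energies, the level is B3LYP-D3(BJ)/def2-SVP in the gas phase and the energies are given in electronic energy, unless something else is named; a barrier is counted from the minimum at the reactant end of the path.

As to a stop on the way, the calculation finds that the path runs in one stage. For the height, the calculation gives a 33.7 kcal/mol barrier in electronic energy above the minimum at the reactant end of the path at B3LYP-D3(BJ)/def2-SVP in the gas phase. On the same geometries it also gives a 28.6 kcal/mol barrier in electronic energy above the minimum at the reactant end of the path at ωB97M-V/def2-TZVP//B3LYP-D3(BJ)/def2-SVP in the gas phase.

Now the walk from the open form to the closed one. The thing to look for at the outset is the position of the top, and the calculation finds that the transition state comes at -11% of the stretch of the path in which the bonds change. On the same question, judged by how far the bond changes have come, the transition state is early.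

Past the top, the place to look is the gap between O5 and C7, the open side of the triangle. The calculation finds that at 4% of the stretch of the path in which the bonds change the electronic energy at B3LYP-D3(BJ)/def2-SVP in the gas phase is 32.8 kcal/mol above the minimum at the reactant end of the path, with C7-O5 at 2.03 Å (bond order 0.33).

The next thing to ask of that gap is where the new bond reaches its midpoint. According to the calculation, C7-O5 is half changed at 46% of the stretch of the path in which the bonds change.

What remains is the product end, where the three-membered ring stands closed and the question is what kind of bond now joins carbon and oxygen. There the calculation finds that at 97% of the stretch of the path in which the bonds change the electronic energy at B3LYP-D3(BJ)/def2-SVP in the gas phase is 9.4 kcal/mol above the minimum at the reactant end of the path, with C7-O5 at 1.44 Å (bond order 0.86).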